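What sits on the reacting atoms of `C=[C:2](N)[NH2:1].C=[CH:7]N>>C=[C:7](N)[C:2](=C)N.[NH3:1]` as drawn? C2 is a doubly bonded carbon holding a methylene end and two amino groups, and N1 is the nitrogen of one of these. C7 is a doubly bonded carbon holding a methylene end, one amino group and H7.

The bonds that change in this step: a carbon-carbon bond forms, a hydrogen-nitrogen bond forms, a carbon-hydrogen bond breaks and a carbon-nitrogen bond breaks; the members of its class, steps that start from two molecules, drawn from a public data set and recomputed here, share this pattern. The class takes in which changing bonds share an atom and leaves out all else in a structure; in size the members go up to 10 non-hydrogen atoms.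

Which molecules meet? One is ethene-1,1-diamine, an alkene with both amino groups on the same carbon, C2. The other is aminoethene, with its one amino group on C7, the carbon that also holds H7. Each partner brings one carbon to the new carbon-carbon link and one atom that parts from its carbon.

Which bonds change between which atoms? The C2-N1 bond breaks in the diamine, and the C7-H7 bond breaks in aminoethene. The C2-C7 bond forms between the two carbons, and the N1-H7 bond forms between the nitrogen and the hydrogen.

What shape do the reacting atoms take at the saddle point? They form a ring of four atoms, in the order C2, N1, H7, C7, and each neighbouring pair is one of the four bonds that change.

What comes out? The carbon product is `C=[C:7](N)[C:2](=C)N`, in which C2 now bears C7, a methylene end and one amino group, and C7 bears C2 where H7 stood. N1, with the former H7 as its third hydrogen, is ammonia, `N`.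

In this class two molecules meet at the saddle point; level, geometries and harmonic frequencies: B3LYP-D3(BJ)/def2-SVP; ideal gases, 298.15 K, 1 atm each; barriers count from the separated molecules. A Gibbs free energy of activation adds to the electronic barrier the changes in zero-point energy, thermal enthalpy and, times minus the temperature, entropy. This step's barrier goes from 72.0 kcal/mol in electronic energy to 81.6 kcal/mol in free energy: by +9.6 kcal/mol. By itself the entropy term is +11.3 kcal/mol: two molecules that moved freely are one unit at the saddle point, and that motion is now vibration. Among 130 steps of this class the correction runs from +8.3 kcal/mol to +11.2 kcal/mol in four cases of five, with +9.7 kcal/mol as its median; the step told here lies inside that range. The rule to carry over: electronic barrier plus 9.7 kcal/mol gives the barrier in free energy, within 1.5 kcal/mol for at least four in five counted steps. Tried on this step: 72.0 kcal/mol and 9.7 kcal/mol add up to 81.7 kcal/mol; the calculation gives 81.6 kcal/mol: 0.1 kcal/mol off, inside the margin.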